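Student: How does this step run, `CO[C:4]1=[CH:8][C:9](=O)[C@H:3]1c1ccoc1>>CO/[C:4]([CH:8]=[C:9]=O)=[CH:3]/c1ccoc1`, and how high is its barrier?

Tutor: Begin with the bonds that have to be made and broken. C9-C3 breaks. No pair of separate atoms gets joined. C9-C8 rises to a double bond. C4-C3 rises to a double bond. C8-C4 drops to a single bond.

Now read the two sides of the arrow. The reactant, `CO[C:4]1=[CH:8][C:9](=O)[C@H:3]1c1ccoc1`, holds a four-membered ring. In that ring C3 carries the furan ring and one hydrogen, C4 carries the methoxy group, C8 carries one hydrogen, and C9 carries the carbonyl oxygen. C3 and C9 are neighbours in the ring. In the product, `CO/[C:4]([CH:8]=[C:9]=O)=[CH:3]/c1ccoc1`, there is no such ring: the chain runs from C3 through C4 and C8 to C9, with the oxygen still on C9, the methoxy group still on C4 and the furan ring still on C3. On the left the double bonds lie between C4 and C8 and between C9 and its oxygen. On the right they lie between C3 and C4, between C8 and C9, and between C9 and its oxygen.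

The step drawn here, read from left to right, is an electrocyclic ring opening of a cyclobutenone to a vinylketene.

Open so far are the height of the barrier, the place of the transition state and the progress of C9-C3 along the path.

The setting, unless another is named: electronic energy, B3LYP-D3(BJ)/def2-SVP, the gas phase, with a barrier measured from the minimum at the reactant end of the path. The bond orders are of Wiberg's kind, in the IAO basis. Along the path the bonds change in one stage.

Keep your eye on C9-C3: 5% into the stretch of the path in which the bonds change, the electronic energy at B3LYP-D3(BJ)/def2-SVP in the gas phase stands at 10.3 kcal/mol above the minimum at the reactant end of the path; C9-C3 is 1.69 Å long (bond order 0.80).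

At what point of the stretch has C9-C3 gone through half of its change? C9-C3 reaches half of its change at 45% of the stretch of the path in which the bonds change.

Where does the transition state lie? The transition state is reached at 54% of that stretch.

How high does it stand? The calculation puts the climb at a barrier of 23.6 kcal/mol at B3LYP-D3(BJ)/def2-SVP in the gas phase, in electronic energy, above the minimum at the reactant end of the path. Beside it stands a barrier of 27.9 kcal/mol at ωB97M-V/def2-TZVP//B3LYP-D3(BJ)/def2-SVP in the gas phase, in electronic energy, above the minimum at the reactant end of the path.

Is that transition state early or late? Early or late is judged here by the bond order: the breaking bond has come 61% of its way at the transition state (early under 40%, late over 60%), which makes it late; the place on the way, in per cent of the stretch, is a second measure.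

Look once more at C9-C3: 78% into the stretch of the path in which the bonds change, the electronic energy at B3LYP-D3(BJ)/def2-SVP in the gas phase stands at 19.7 kcal/mol above the minimum at the reactant end of the path; C9-C3 is 2.42 Å long (bond order 0.16). The path goes on beyond the point at 78% of that stretch: the energy there is still 16.4 kcal/mol above the minimum at the product end of the path. For the step as drawn there is a reaction energy of 3.3 kcal/mol at B3LYP-D3(BJ)/def2-SVP in the gas phase, in electronic energy, between the minima at the two ends of the path.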